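Let us put the two diazo compounds on the board side by side, `CC(=O)[C:6](C)=[N+:3]=[N-:5]` and `C[C:6](=[N+:3]=[N-:5])c1ccccc1`, each facing the alkyne `[CH:8]#[C:7]C#N`. In both, C6 is the diazo carbon, and it carries a methyl group. The second group on C6 is what we have changed: an acetyl group in one member, a phenyl group in the other. On the alkyne, the cyano group stands on C7, and C8 carries a hydrogen. Two bonds form, C6-C7 and N5-C8, and they close a ring of five atoms. The group we varied sits directly on an atom that gains a bond.

The forecaster reasoned that the cyano group would make the alkyne strongly electron-poor. It reasoned that the barrier would then depend on how nucleophilic the diazo carbon would be. The forecaster thought that the acetyl carbonyl would drain electron density from C6 and would stabilise the reactant. The phenyl ring was thought to leave C6 much more nucleophilic. The forecaster expected the phenyl member to have the lower barrier, and it expected a clear gap between the two.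

Unless something else is named, an energy here is an electronic energy at ωB97M-V/def2-TZVP on geometries from B3LYP-D3(BJ)/def2-SVP in the gas phase, and a barrier is counted from the separated molecules. The blind forecast that the phenyl member would have the lower barrier holds: the barrier in electronic energy above the separated molecules at ωB97M-V/def2-TZVP//B3LYP-D3(BJ)/def2-SVP in the gas phase for the phenyl member, 8.8 kcal/mol, is lower than that for the acetyl member, 14.5 kcal/mol. On the size of the difference, the blind forecast of 4.0 kcal/mol for the gap by which the phenyl member would lie below the other, both barriers taken in electronic energy above the separated molecules at ωB97M-V/def2-TZVP//B3LYP-D3(BJ)/def2-SVP in the gas phase, came out 1.7 kcal/mol too small, which counts as a hit. Writing the two barriers on one line, the barrier in electronic energy above the separated molecules at ωB97M-V/def2-TZVP//B3LYP-D3(BJ)/def2-SVP in the gas phase of the acetyl member lies 5.7 kcal/mol above that of the phenyl member.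

We turn now to the two saddle points, keeping the changed group in mind. For that, by bond order is meant the Wiberg bond order in the IAO basis, at B3LYP-D3(BJ)/def2-SVP. The group stands on C6. The next bond to ask about is C6-C7. In the calculation, C6-C7 at the transition state of the phenyl member, 2.36 Å, is longer than that bond at the transition state of the acetyl member, 2.32 Å. Then comes the bond at the other end of the ring, N5-C8, between the terminal nitrogen and the terminal carbon of the alkyne. N5-C8 at the transition state of the acetyl member, 2.08 Å, is shorter than that bond at the transition state of the phenyl member, 2.12 Å.

How far has each of the two new bonds come, measured by its change in bond order? The two members are about the same in the share of its change in bond order that C6-C7 has made and the share of its change in bond order that N5-C8 has made, all at the transition state. And where on the path do the saddle points stand? The transition state is early in both members.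

Now let us follow each member to where the step ends. The ring is closed in `CC(=O)[C@@:6]1(C)[N:3]=[N:5][CH:8]=[C:7]1C#N` and in `C[C@:6]1(c2ccccc2)[N:3]=[N:5][CH:8]=[C:7]1C#N`. C6 now has four neighbours, C6-N3 drops to a single bond, and C7-C8 drops to a double bond. Computed for the whole step, the reaction energy in electronic energy between the separate, relaxed molecules of the two sides at ωB97M-V/def2-TZVP//B3LYP-D3(BJ)/def2-SVP in the gas phase for the acetyl member, -49.8 kcal/mol, is higher than that for the phenyl member, -55.4 kcal/mol.

Alongside these, the calculation has a second pair of barriers, and the barrier in electronic energy above the separated molecules at B3LYP-D3(BJ)/def2-SVP in the gas phase for the acetyl member, 12.2 kcal/mol, is higher than that for the phenyl member, 5.8 kcal/mol.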